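`COC(=O)C[N+:8](=[CH2:7])[O-:2].NC(=O)[CH:3]=[CH2:4]>>COC(=O)C[N:8]1[CH2:7][C@@H:3](C(N)=O)[CH2:4][O:2]1`

`CC[N+:8](=[CH2:7])[O-:2].NC(=O)[CH:3]=[CH2:4]>>CC[N:8]1[CH2:7][C@@H:3](C(N)=O)[CH2:4][O:2]1`

Taken from left to right as drawn, the one reaction is a 1,3-dipolar cycloaddition of a nitrone to an alkene and so is the other.

Between the two drawings one group changes, the group on N8: the (methoxycarbonyl)methyl member has a methylene there that carries the ester group, and the ethyl member has an ethyl group. On the left-hand side of each reaction stand two separate molecules. One is the nitrone, where N8 stands between C7 and O2, double-bonded to C7 and single-bonded to O2, with a formal positive charge on N8 and a formal negative charge on O2. The other is the alkene, with a double bond C3-C4 and a carbamoyl group on C3. On the right-hand side of each reaction stands one molecule with no formal charges, built around a ring of five atoms: N8, C7, C3, C4 and O2. In both reactions C7-C3 forms and O2-C4 forms. C7-N8 drops to a single bond, and C3-C4 drops to a single bond. The changed group stands directly on N8 on both sides: on the left on the nitrogen of the nitrone, on the right on the ring nitrogen. N8 is itself one of the atoms whose bonds change.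

Lower means more negative or less positive, and a lower member is named only where the two differ by more than 1.0 kcal/mol; both reaction energies are defined alike: the difference between the separate, relaxed molecules of the two sides, with the left-hand side subtracted; at neither level is a structure relaxed again: reactants and products stand as optimised at B3LYP-D3(BJ)/def2-SVP; what is compared throughout is the electronic reaction energy in the gas phase.

The (methoxycarbonyl)methyl member has a reaction energy of -36.3 kcal/mol at B3LYP-D3(BJ)/def2-SVP, the ethyl member one of -32.4 kcal/mol: the (methoxycarbonyl)methyl member is lower in reaction energy by 3.9 kcal/mol.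

At B3LYP-D3(BJ)/def2-TZVP the reaction energy of the (methoxycarbonyl)methyl member is -28.1 kcal/mol and that of the ethyl member -25.3 kcal/mol; the difference comes to 2.8 kcal/mol, and the lower value belongs to the (methoxycarbonyl)methyl member.

On paper, the ethyl member's reaction forwards and the (methoxycarbonyl)methyl member's backwards add up to an exchange, whose energy is the ethyl member's reaction energy less the (methoxycarbonyl)methyl member's.

As the level changes, the (methoxycarbonyl)methyl member's reaction energy shifts by +8.2 kcal/mol, the ethyl member's by +7.1 kcal/mol; the difference reads +3.9 kcal/mol at B3LYP-D3(BJ)/def2-SVP and +2.8 kcal/mol at B3LYP-D3(BJ)/def2-TZVP and so changes by 1.1 kcal/mol.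

For 286 pairs from 353 reactions of the class, signs aside, the median is 7.1 kcal/mol for a reaction energy's shift and 0.6 kcal/mol for a difference's change, and 1.1 kcal/mol bounds the change in eight pairs out of ten; a lower member is named at B3LYP-D3(BJ)/def2-SVP in 195 pairs; at B3LYP-D3(BJ)/def2-TZVP that member stays lower in 176, gives way in none, and the call is too close in 19; this pair was itself counted.

If the pair is a new one of this class, the difference at B3LYP-D3(BJ)/def2-SVP serves as the estimate at B3LYP-D3(BJ)/def2-TZVP, to within 1.1 kcal/mol eight times out of ten; the ranking is kept in 176 of 195 ranked pairs; the 0.6 kcal/mol of a difference compares with 7.1 kcal/mol for a reaction energy on its own: at least double; agreement between the two settings is counted; the accuracy of either level is a separate matter.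

Carried over unchanged, this pair's difference would be off by 1.1 kcal/mol, within the 1.1 kcal/mol allowed; at B3LYP-D3(BJ)/def2-SVP as at B3LYP-D3(BJ)/def2-TZVP, the lower reaction energy belongs to the (methoxycarbonyl)methyl member.

How often such an estimate holds was counted on some computed cases of the class; for further cases it may hold less often.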